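Notes to self, straight from the drawing: `N#C[C:1]([CH:4]=[CH2:3])=[CH2:7].C[C:6](c1ccccc1)=[S:5]>>C[C@@:6]1(c2ccccc2)[CH2:3][CH:4]=[C:1](C#N)[CH2:7][S:5]1`. The cyano group sits on C1, an inner carbon of the diene `[CH2:3]=[CH:4][C:1](=[CH2:7])C#N`, directly beside the methylene end C7. The other methylene end, C3, has C4 as its neighbour, and C4 carries one hydrogen. The partner `C[C:6](=[S:5])c1ccccc1` has a methyl group and a phenyl ring on C6, and S5 is bonded to C6 alone.

The step drawn here, read from left to right, is a hetero-Diels-Alder reaction of a diene with a thiocarbonyl compound.

The diene ends are C3 and C7, and the other component reacts through C6 and S5. Two bonds form, each between a diene end and one of those atoms. The new bond C3-C6 links the methylene end remote from the cyano group to the carbon that bears methyl and phenyl. The new bond C7-S5 links the methylene end beside the cyano group to sulfur. C6-S5 drops to a single bond. C3-C4 and C1-C7 each drop to a single bond as well, and C4-C1 rises to a double bond.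

What is new in `C[C@@:6]1(c2ccccc2)[CH2:3][CH:4]=[C:1](C#N)[CH2:7][S:5]1` is a six-membered ring containing sulfur. C6 now bears methyl, phenyl, sulfur and C3, and it is drawn as a stereocentre. C1 is now an alkene carbon carrying the cyano group. At the saddle point in the calculation, the reacting atoms form a ring of six atoms, and the arrangement is exo, with phenyl as the reference group.

Electronic energies in the gas phase, barriers from the separated molecules; both levels on geometries from B3LYP-D3(BJ)/def2-SVP.

This step's barrier reads 15.7 kcal/mol at B3LYP/def2-SVP and 5.1 kcal/mol at B3LYP-D3(BJ)/def2-SVP, a move by -10.6 kcal/mol.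

The median move among 148 steps of its class computed alike is -12.4 kcal/mol; eight of ten are found in the span from -14.7 kcal/mol to -9.6 kcal/mol: this step lies inside that span.

What carries over to a next step computed alike is the barrier at B3LYP/def2-SVP plus the class's median, with an allowance of 2.8 kcal/mol, as an estimate of the barrier at B3LYP-D3(BJ)/def2-SVP: no fewer than eight of ten counted steps lay within the allowance.

Taken as it is, this step's barrier at B3LYP/def2-SVP misses the one at B3LYP-D3(BJ)/def2-SVP by 10.6 kcal/mol; after the median is added the sum, 3.3 kcal/mol, stands 1.8 kcal/mol away, within the allowance.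

This step is itself among the 148 steps counted.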